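`C=CC[N:3]=[N+:7]=[N-:1].CN(C)[C:8]#[C:6]C`

I read the drawing before I read any numbers. The azide carries an allyl group on N3; N7 in the middle bears the formal plus charge, and N1 at the outer end the formal minus charge. The alkyne has a dimethylamino group on C8 and a methyl group on C6, so its two carbons carry different groups. The two starting molecules are `C=CCN=[N+]=[N-]` and `CC#CN(C)C`, and the drawn product is `C=CCn1nnc(N(C)C)c1C`. Here is the step with its labels: `C=CC[N:3]=[N+:7]=[N-:1].CN(C)[C:8]#[C:6]C>>C=CC[n:3]1[n:7][n:1][c:8](N(C)C)[c:6]1C`.

The step drawn here, read from left to right, is a 1,3-dipolar cycloaddition of an azide to an alkyne.

Two bonds form: N3-C6 and N1-C8. With them a ring of five atoms closes: N3, N7, N1, C8 and C6. The allyl nitrogen N3 ends up joined to the methyl-bearing carbon C6, and N1 to C8, the carbon with the dimethylamino group. The double bond of the allyl group is drawn alike on both sides and stays outside the new ring.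

That much comes from the drawing; the rest comes from the calculation. The setting, unless another is named: electronic energy, B3LYP-D3(BJ)/def2-SVP, the gas phase, with a barrier measured from the complex of the two partners. The bond orders are of Wiberg's kind, in the IAO basis.

Watch the pairs N3 with C6 and N1 with C8. 2% into the stretch of the path in which the bonds change, the electronic energy at B3LYP-D3(BJ)/def2-SVP in the gas phase stands at 16.6 kcal/mol above the complex of the two partners; N3-C6 is 2.43 Å long (bond order 0.08), N1-C8 is 2.57 Å long (0.07).

Where does the transition state lie? The transition state lies at 28% of the stretch of the path in which the bonds change. How high is that pass? The calculation puts it at a barrier of 23.4 kcal/mol at B3LYP-D3(BJ)/def2-SVP in the gas phase, in electronic energy, above the complex of the two partners. Beside it stands a barrier of 27.7 kcal/mol at ωB97M-V/def2-TZVP//B3LYP-D3(BJ)/def2-SVP in the gas phase, in electronic energy, above the complex of the two partners.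

How far have the bond changes come there? Judged by how far the bond changes have come at the transition state, 22% on average (under 40% early, over 60% late), the transition state is early; the per cent of the stretch says where it lies on the way, which is another measure. Which of the two new bonds has come further at that point? At the transition state, N3-C6 and N1-C8 are about equally far along.

Do N3-C6 and N1-C8 change together or one after the other? Along the path N3-C6 and N1-C8 change together. How far along the path does each bond reach the middle of its change? N3-C6 has made half of its change by 52% of the stretch of the path in which the bonds change, and N1-C8 has made half of its change by 57% of that stretch. Along the path the bonds change in one stage.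

Now N3 with C6 and N1 with C8 once more, beyond the transition state. 76% into the stretch of the path in which the bonds change, the electronic energy at B3LYP-D3(BJ)/def2-SVP in the gas phase stands at 19.5 kcal/mol below the complex of the two partners; N3-C6 is 1.66 Å long (bond order 0.93), N1-C8 is 1.69 Å long (0.91). The point at 76% of that stretch is not the path's end: its energy stands 49.9 kcal/mol above the minimum at the product end of the path. The step as a whole comes with a reaction energy of -69.4 kcal/mol at B3LYP-D3(BJ)/def2-SVP in the gas phase, in electronic energy, between the minima at the two ends of the path.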